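Two new bonds have to appear in `COc1cccc(/[CH:2]=[S+:8]/[O-:4])c1.C[C:7]#[C:6]Br>>COc1cccc([C@@H:2]2[S:8][O:4][C:7](C)=[C:6]2Br)c1`: C2-C6 and O4-C7. Alongside them, C2-S8 drops to a single bond and the triple bond C6-C7 drops to a double bond. The drawing shows S8-O4 as a single bond on both sides, while the formal charges on S8 and O4 are gone in the product. As drawn, the product holds a ring of five atoms: C2, S8, O4, C7 and C6.

What separates the two reactions? One group, the one on C2. The molecule `C[C:7]#[C:6]Br` stays the same, and it meets either `COc1cccc(/[CH:2]=[S+:8]/[O-:4])c1`, the 3-methoxyphenyl member, or `CC(C)/[CH:2]=[S+:8]/[O-:4]`, the isopropyl member. The group sits directly on an atom that gains a bond: C2 is one end of C2-C6.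

What has to be known before anything can be said about this group? Does the barrier move at all, and in which direction? What do the two transition states look like? And where does each step end?

Start with the height. Energies are given in electronic energy at ωB97M-V/def2-TZVP//B3LYP-D3(BJ)/def2-SVP in the gas phase, unless something else is named, and a barrier is counted from the separated molecules. In the calculation, going from the isopropyl member to the 3-methoxyphenyl member lowers the barrier in electronic energy above the separated molecules at ωB97M-V/def2-TZVP//B3LYP-D3(BJ)/def2-SVP in the gas phase by 2.2 kcal/mol, from 20.1 kcal/mol to 17.9 kcal/mol.

That is a statement about heights alone, and the saddle points still have to be inspected. The bond to ask about is C2-C6, which ends on the changed atom, and then O4-C7, at the other end of the forming ring. For this comparison, by bond order is meant the Wiberg bond order in the IAO basis, by charge the IAO charge, at B3LYP-D3(BJ)/def2-SVP. Where on the path do the two saddle points stand? As computed, the transition state is early in both members. How far have C2-C6 and O4-C7 come, what charges do C2, O4, C6 and C7 carry, and how evenly do the bonds change? The two members are about the same in the mean share of their change in bond order that the two forming bonds have made, the charge on C2, the charge on O4, the charge on C6, the charge on C7 and the synchronicity, all at the transition state.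

Where does each step end, once the ring is closed? The reaction energy in electronic energy between the separate, relaxed molecules of the two sides at ωB97M-V/def2-TZVP//B3LYP-D3(BJ)/def2-SVP in the gas phase for the 3-methoxyphenyl member, -58.1 kcal/mol, is higher than that for the isopropyl member, -59.8 kcal/mol.

A last check takes the barriers once more, at the geometry's own level: the barrier in electronic energy above the separated molecules at B3LYP-D3(BJ)/def2-SVP in the gas phase for the 3-methoxyphenyl member, 8.4 kcal/mol, is lower than that for the isopropyl member, 9.5 kcal/mol.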